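`[BH3-:6][NH3+:3].COC[C:1](c1ccncc1)=[O:7]>>[BH2:6][NH2:3].COC[C@@H:1](c1ccncc1)[OH:7]`

`[BH3-:6][NH3+:3].COC[C:1](COC)=[O:7]>>[BH2:6][NH2:3].COC[CH:1](COC)[OH:7]`

Taken from left to right as drawn, the one reaction is a transfer of two hydrogens from an amine borane to a carbonyl group and so is the other.

One group separates the two reactions: where the 4-pyridyl member has a 4-pyridyl ring on C1, the methoxymethyl member has a methoxymethyl group. On the left-hand side of each stand the amine borane, with H6 on B6 and H3 on N3, and a carbonyl compound in which C1 is doubly bonded to O7. In the 4-pyridyl member, C1 of that compound bears the 4-pyridyl ring and one methoxymethyl group; in the methoxymethyl member it bears two methoxymethyl groups. On the right-hand side of each stand a boron-nitrogen molecule without H3 and H6, and an alcohol. The right-hand side has two bonds that the left-hand side lacks, H6-C1 and H3-O7. Two bonds are gone, B6-H6 and H3-N3. C1-O7 drops to a single bond. The changed group stands directly on C1 on both sides, an atom whose bonds change; the 4-pyridyl ring is attached through a ring carbon, with its ring nitrogen further off, and the methoxymethyl group through its methylene carbon, with its oxygen further off.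

A difference of 1.0 kcal/mol or less is too close to call; above that, the lower reaction energy is the more negative or less positive one; both reaction energies are defined alike: the difference between the separate, relaxed molecules of the two sides, with the left-hand side subtracted; what is compared throughout is the electronic reaction energy in the gas phase; reactants and products keep the structures optimised at B3LYP-D3(BJ)/def2-SVP, at whichever level their energy is computed.

The 4-pyridyl member's reaction energy at B3LYP/def2-SVP amounts to -22.3 kcal/mol, the methoxymethyl member's to -24.3 kcal/mol; the difference comes to 2.0 kcal/mol, and the lower value belongs to the methoxymethyl member.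

At B3LYP-D3(BJ)/def2-SVP the 4-pyridyl member shows a reaction energy of -21.5 kcal/mol, the methoxymethyl member one of -24.4 kcal/mol; the two differ by 2.9 kcal/mol, with the methoxymethyl member the lower.

On paper, the methoxymethyl member's reaction forwards and the 4-pyridyl member's backwards add up to an exchange, whose energy is the methoxymethyl member's reaction energy less the 4-pyridyl member's.

From B3LYP/def2-SVP to B3LYP-D3(BJ)/def2-SVP, +0.8 kcal/mol is the shift of the 4-pyridyl member's reaction energy and -0.1 kcal/mol that of the methoxymethyl member's; the difference reads -2.0 kcal/mol at B3LYP/def2-SVP and -2.9 kcal/mol at B3LYP-D3(BJ)/def2-SVP and so changes by 0.9 kcal/mol.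

From 249 reactions of this class 271 pairs were formed and counted: 0.3 kcal/mol is the median size of a difference's change, 0.5 kcal/mol that of a reaction energy's shift; in eight pairs out of ten the change is 0.6 kcal/mol or less; of 202 pairs with a lower member at B3LYP/def2-SVP, that member is still the lower at B3LYP-D3(BJ)/def2-SVP in 187, the other one in none, and the call is too close in 15; that count includes this pair.

Given a further pair from this class, take the difference at B3LYP-D3(BJ)/def2-SVP to be its value at B3LYP/def2-SVP: within 0.6 kcal/mol of that value eight times out of ten; the ranking is kept in 187 of 202 ranked pairs; the 0.3 kcal/mol of a difference compares with 0.5 kcal/mol for a reaction energy on its own: larger, though not double; agreement between the two settings is counted; the accuracy of either level is a separate matter.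

In this pair the difference changes by 0.9 kcal/mol, outside the rule's 0.6 kcal/mol; the methoxymethyl member stays the lower member, at B3LYP/def2-SVP and at B3LYP-D3(BJ)/def2-SVP.

How often such an estimate holds was counted on some computed cases of the class; for further cases it may hold less often.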